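`C[C:6]#[N+:10][N-:1][C:8](c1ccccc1F)=[C:3](C)[CH3:4]`

A methyl group stands on the nitrile carbon C6, and a second methyl group on C3 stands beside C4, the methyl carbon that carries H4, in the reaction drawn as `C[C:6]#[N+:10][N-:1][C:8](c1ccccc1F)=[C:3](C)[CH3:4]>>C/[CH:6]=[N:10]/[N:1]=[C:8](/c1ccccc1F)[C:3](C)=[CH2:4]`. As drawn, from left to right, this step is a [1,6] shift of hydrogen from a methyl group, cis to the dipole on the far carbon of the vinyl group, to the nitrile carbon of an N-vinyl nitrile imine, giving an azine. This shift is one of two rival steps of this nitrile imine, and this calculation does not show it to beat the other, ring closure to a 4H-pyrazole. The nitrile imine is neutral overall, with a formal positive charge on N10 and a formal negative charge on N1. C6 is triply bonded to N10, N10 is singly bonded to N1, and N1 is bonded to C8. C8 bears a phenyl ring with a fluorine atom ortho to its point of attachment, and a double bond joins C8 to C3. C3 is the far carbon of the vinyl group and carries two methyl groups, C4 being one of them. The azine carries no formal charges. Its chain runs through C6, N10, N1 and C8, with a double bond on each side of the nitrogen pair. C6 in the azine bears H4, a methyl group and N10. C8 in the azine bears the fluorinated ring and an isopropenyl group made up of C3, C4 and the methyl group on C3. H4-C6 is the new bond, and H4-C4 is lost, as H4 passes from C4 to C6. C4-C3 rises to a double bond, C3-C8 drops to a single bond, and C8-N1 rises to a double bond. N10-C6, a triple bond in the nitrile imine, is a double bond in the azine. C4 ends as a methylene end with two hydrogens. The comparison is of electronic energies in the gas phase; one set of geometries, optimised at B3LYP-D3(BJ)/def2-SVP, serves both levels; a reaction energy is the difference between the reactant and the product, each at its lowest located minimum. For this step the calculation gives a reaction energy of -21.9 kcal/mol at M06-2X/def2-TZVP and of -25.6 kcal/mol at ωB97M-V/def2-TZVP, a shift of -3.7 kcal/mol. In this class, with 99 steps counted, the shift has a median of -3.7 kcal/mol, eight of ten from -5.1 kcal/mol to -2.9 kcal/mol; among those counted, this step lies inside that span. Given a further step of the class, the estimate of the reaction energy at ωB97M-V/def2-TZVP is the value at M06-2X/def2-TZVP less 3.7 kcal/mol, give or take 1.4 kcal/mol, that span's farthest reach from its median; it is the shift's spread that the margin measures: how near either level comes to the true value is another matter. On this step -21.9 kcal/mol less 3.7 kcal/mol gives -25.6 kcal/mol, which is the value computed at ωB97M-V/def2-TZVP to the tenth; if the 3.7 kcal/mol is left out, the gap comes to 3.7 kcal/mol.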